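`[CH2:9]=[N+:5]=[N-:3].COC(=O)[CH:1]=[C:7](C)C>>COC(=O)[C@H:1]1[N:3]=[N:5][CH2:9][C:7]1(C)C`

`[CH2:9]=[N+:5]=[N-:3].C[C:7](C)=[CH:1]C=O>>C[C:7]1(C)[CH2:9][N:5]=[N:3][C@@H:1]1C=O`

Taken from left to right as drawn, the one reaction is a 1,3-dipolar cycloaddition of a diazo compound to an alkene and so is the other.

One group is all that is changed between the two structures: the substituent on C1 is a methoxycarbonyl group in the methoxycarbonyl member and a formyl group in the formyl member. Everything else I read off the drawings holds for both members. On the left-hand side stand two separate molecules: diazomethane, its atoms running C9, N5, N3, and an alkene with its double bond between C1 and C7. On the right-hand side stands one molecule, a five-membered ring made of C1, N3, N5, C9 and C7. That ring has two bonds the left-hand side lacks: C9-C7 forms and N3-C1 forms. C7-C1 drops to a single bond, and C9-N5 drops to a single bond. The formal plus charge on N5 and the formal minus charge on N3 are gone from the drawing. The changed group stands directly on an atom whose bonds change. On the left-hand side, its attachment point C1 is an alkene carbon. On the right-hand side, C1 is a ring carbon bonded to N3 and C7.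

A reaction energy is, for both members, the difference between the separate, relaxed molecules of the two sides, left-hand side subtracted from right-hand side; what is compared throughout is the electronic reaction energy in the gas phase; two reaction energies within 1.0 kcal/mol of each other are too close to call; otherwise the more negative one is named as the lower; at neither level is a structure relaxed again: reactants and products stand as optimised at B3LYP-D3(BJ)/def2-SVP.

At B3LYP/def2-SVP the methoxycarbonyl member shows a reaction energy of -18.4 kcal/mol, the formyl member one of -16.5 kcal/mol; the two differ by 1.9 kcal/mol, with the methoxycarbonyl member the lower.

Taken at B3LYP-D3(BJ)/def2-SVP, the reaction energy is -26.2 kcal/mol in the methoxycarbonyl member's case and -23.5 kcal/mol in the formyl member's; the difference comes to 2.7 kcal/mol, and the lower value belongs to the methoxycarbonyl member.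

Subtracting the methoxycarbonyl member's reaction energy from the formyl member's gives the energy of a formal exchange: the formyl member's reaction forwards, the methoxycarbonyl member's backwards.

Between B3LYP/def2-SVP and B3LYP-D3(BJ)/def2-SVP the shifts in reaction energy are -7.8 kcal/mol for the methoxycarbonyl member, -7.0 kcal/mol for the formyl member; with its sign, the difference is +1.9 kcal/mol before and +2.7 kcal/mol after the change, 0.8 kcal/mol apart.

For 132 pairs from 150 reactions of the class, a pair's difference changes by a median of 0.5 kcal/mol, against 6.6 kcal/mol for a reaction energy alone, both as sizes; in eight pairs out of ten the change is 1.1 kcal/mol or less; a lower member is named at B3LYP/def2-SVP in 91 pairs; at B3LYP-D3(BJ)/def2-SVP that member stays lower in 80, gives way in none, and the call is too close in 11; this pair is part of that count.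

Given a further pair from this class, no correction is applied: the difference at B3LYP/def2-SVP is taken over at B3LYP-D3(BJ)/def2-SVP, and eight times out of ten that misses by 1.1 kcal/mol or less; of the 91 ranked pairs the ranking survives in 80; the 0.5 kcal/mol of a difference compares with 6.6 kcal/mol for a reaction energy on its own: at least double; the accuracy of either level is not what these counts test.

For this pair the rule is off by 0.8 kcal/mol, a miss within the 1.1 kcal/mol that covers eight pairs in ten; the methoxycarbonyl member stays the lower member, at B3LYP/def2-SVP and at B3LYP-D3(BJ)/def2-SVP.

How often such an estimate holds was counted on some computed cases of the class; for further cases it may hold less often.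

With the geometries unchanged, a better level, ωB97M-V/def2-TZVP, gives reaction energies of -33.2 kcal/mol for the methoxycarbonyl member and -32.0 kcal/mol for the formyl member.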